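`C[C:7]#[N+:9][C-:5](c1cccc(Cl)c1)[CH:8]=[CH2:4]>>C[C:7]1=[N:9][C:5](c2cccc(Cl)c2)=[CH:8][CH2:4]1`

`CO[C-:5]([CH:8]=[CH2:4])[N+:9]#[C:7]C>>CO[C:5]1=[CH:8][CH2:4][C:7](C)=[N:9]1`

Each of the two reactions drawn here, read from left to right, is a 1,5-electrocyclisation of a C-vinyl nitrile ylide.

The two structures differ at one place: the group on C5, which is a 3-chlorophenyl ring bound through a ring carbon in the 3-chlorophenyl member and a methoxy group bound through oxygen in the methoxy member. The rest of the drawing is common to both. In each reactant, C5 carries a formal negative charge and is bonded to N9, which carries a formal positive charge and a triple bond to C7. C7 bears a methyl group. C5 also bears a vinyl group, with C8 attached to C5 and C4 as the methylene end.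

In both members, C7-C4 forms as a new bond between the nitrile carbon and the vinyl end, and no bond breaks. C8-C4 drops to a single bond and C5-C8 rises to a double bond. The link between C7 and N9, triple in the reactants, is drawn double in the products.

The varied group stands on C5, an end of C5-C8. One atom separates C5 from each end of the new bond: N9 from C7, and C8 from C4.

Each product is a neutral five-membered ring of four carbons and one nitrogen.

The geometries come from the gas phase for both media; the barriers are told in electronic energy, all of them at B3LYP-D3(BJ)/def2-SVP; two barriers that lie 1.0 kcal/mol or less apart count as too close to call; for either member a barrier is the height above the reactant at its lowest located minimum.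

The 3-chlorophenyl member comes to a barrier of 11.5 kcal/mol in the gas phase, the methoxy member to one of 10.1 kcal/mol; the gap is 1.4 kcal/mol, and the lower barrier is the methoxy member's.

In a conductor-like polarizable continuum model of acetonitrile, the 3-chlorophenyl member has a barrier of 11.2 kcal/mol and the methoxy member one of 9.9 kcal/mol; the gap is 1.3 kcal/mol, and the lower barrier is the methoxy member's.

Between the gas phase and the conductor-like model of acetonitrile the two barriers move by -0.3 kcal/mol (the 3-chlorophenyl member) and -0.2 kcal/mol (the methoxy member); taken as the methoxy member's barrier less the 3-chlorophenyl member's, the gap is -1.4 kcal/mol in the gas phase and -1.3 kcal/mol in the conductor-like model of acetonitrile, a move of 0.1 kcal/mol.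

For the 112 pairs counted in this class, which 98 reactions make up, the median size of a barrier's move is 0.3 kcal/mol, that of a gap's move 0.3 kcal/mol; 0.5 kcal/mol or less holds for eight of ten gaps; 57 of the pairs have a gap that is called in the gas phase: in the conductor-like model of acetonitrile the order is kept in 48 of these, turned round in none and too close to call in 9; the count holds this pair too.

When a further pair of the class is taken up, the gap in the gas phase stands for the gap in the conductor-like model of acetonitrile, give or take 0.5 kcal/mol in eight cases of ten; the barriers themselves move no further in this class: 0.3 kcal/mol in the median against 0.3 kcal/mol; what is counted is how the change of medium carries through a pair, not the error of the continuum model.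

For this pair the gap's move is 0.1 kcal/mol: within the 0.5 kcal/mol of eight in ten; and the order stands: the lower barrier is the methoxy member's in the gas phase and in the conductor-like model of acetonitrile.

How often such an estimate holds was counted on some computed cases of the class; for further cases it may hold less often.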